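In the cation `CC(C)(C)/[CH:4]=[CH:6]/C(=[OH+])/[CH:9]=[CH:8]/Cl`, a tert-butyl group sits on C4 and a chlorine atom on C8. These two carbons are the ends of a chain of five carbons, and each also carries one hydrogen. C4 is doubly bonded to C6, and C8 is doubly bonded to C9, with both double bonds drawn trans. C6 and C9 each carry one hydrogen and are joined to the same central carbon. That central carbon bears the protonated carbonyl oxygen, and the formal positive charge of the cation is drawn on the oxygen. The step as drawn is `CC(C)(C)/[CH:4]=[CH:6]/C(=[OH+])/[CH:9]=[CH:8]/Cl>>CC(C)(C)[C@@H:4]1[CH+:6]C(O)=[CH:9][C@H:8]1Cl`. The step drawn here, read from left to right, is a Nazarov cyclisation. Both sides of the arrow hold the same atoms and the same overall charge, so the step is an isomerisation of the cation. The new bond is C4-C8, which closes the chain by joining the carbon that bears the tert-butyl group to the carbon that bears the chlorine atom. C4-C6 drops to a single bond. C9-C8 drops to a single bond. The product `CC(C)(C)[C@@H:4]1[CH+:6]C(O)=[CH:9][C@H:8]1Cl` is a five-membered carbocycle. In it, C4 and C8 are neighbouring stereocentres, the central carbon bears a hydroxyl group and a double bond to C9, and the formal positive charge is drawn on C6. Barriers from the reactant at its lowest located minimum, in electronic energy, in the gas phase, on geometries optimised at B3LYP-D3(BJ)/def2-SVP. At M06-2X/def2-TZVP this step's barrier is 23.9 kcal/mol, at ωB97M-V/def2-TZVP 22.2 kcal/mol: a move by -1.7 kcal/mol. For that change the class's median is -0.7 kcal/mol over 130 steps computed alike; eight of ten lie between -1.4 kcal/mol and -0.2 kcal/mol; this step lies under the lower end of that span. What to allow for on a next step of this class computed alike: 0.7 kcal/mol around the barrier at M06-2X/def2-TZVP with the class's median added, as in eight of ten or more of these steps. For this step the sum is 23.2 kcal/mol and the barrier at ωB97M-V/def2-TZVP 22.2 kcal/mol: 1.0 kcal/mol apart, outside the allowance; with nothing added the two barriers lie 1.7 kcal/mol apart; this step is one of the 130 steps counted.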